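What barrier does the calculation give for the step `C[C:7]#[N+:9][CH2-:8].COc1cccc([C:3]#[C:6]C)c1>>COc1cccc([C:3]2=[C:6](C)[CH2:8][N:9]=[C:7]2C)c1`, where does that barrier stand among the steps of its class, and what allowance belongs to a next step of that class?

A methyl group sits on C7, and N9 stands between C7 and the methylene end C8; N9 bears the formal positive charge and C8 the formal negative charge. On the alkyne, C3 carries a phenyl ring with a methoxy group meta to the triple bond, and C6 carries a methyl group. The step drawn here, read from left to right, is a 1,3-dipolar cycloaddition of a nitrile ylide to an alkyne.

The ylide reacts through its two end carbons, C7 and C8, and the alkyne through C3 and C6. The pairing as drawn joins the methyl-bearing ylide carbon to the aryl-bearing alkyne carbon: C7-C3 forms. The methylene carbon joins the methyl-bearing alkyne carbon: C8-C6 forms. The product has a new five-membered ring made of C3, C6, C8, N9 and C7, and it carries no formal charge. In that ring C3-C6 is a double bond, where the alkyne had a triple bond, and the triple bond of the ylide has become a double bond between C7 and N9. C3 now bears the aryl ring and C7, C6 bears its methyl group and C8, and C8 is a methylene unit between C6 and N9.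

Gas phase, electronic energies, barriers from the separated molecules; the geometries come from B3LYP-D3(BJ)/def2-SVP. Between M06-2X/def2-TZVP and ωB97M-V/def2-TZVP this step's barrier moves by -0.5 kcal/mol: from 9.7 kcal/mol to 9.2 kcal/mol. Over 143 steps of the class, computed alike, that change has a median of -0.4 kcal/mol; its middle eight tenths run from -0.7 kcal/mol to 0.0 kcal/mol: this step lies inside that span. A small median move, -0.4 kcal/mol: the allowance is what to mind; for a next step computed alike expect the barrier at ωB97M-V/def2-TZVP within 0.4 kcal/mol of its barrier at M06-2X/def2-TZVP plus the class's median: the sum lay that near in eight of ten or more of the steps counted. This step's own barriers, 9.7 kcal/mol at M06-2X/def2-TZVP and 9.2 kcal/mol at ωB97M-V/def2-TZVP, differ by 0.5 kcal/mol; the class's median added gives a sum of 9.3 kcal/mol, 0.1 kcal/mol away: within the allowance. The 143 steps counted include this step.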